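Let us begin with what stands on the board: `FC(F)(F)[C:2](=[O:5])[CH-:7][N+:8]#[C:4]c1cccnc1>>FC(F)(F)[c:2]1[o:5][c:4](-c2cccnc2)[n:8][cH:7]1`. On the left, C2 carries the trifluoromethyl group and is double-bonded to O5. Next to it sits C7, a carbon with one hydrogen and a formal negative charge. C7 is joined to N8, which bears a formal positive charge. N8 is triple-bonded to C4, and C4 carries the pyridine ring. So O5 and C4 are the two ends of the chain O5, C2, C7, N8, C4. On the right, C4-O5 is a new bond, and the chain has closed on itself. The drawn product has a five-membered ring that carries both the trifluoromethyl group and the pyridine ring.

The step drawn here, read from left to right, is a ring closure of a C-acyl nitrile ylide to an oxazole.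

Two things are open for us. How high is the saddle point between these two ends? And when somebody quotes "the barrier" of this step, how much does the number depend on the kind of energy behind it?

Before any number, we fix our convention: unless the sentence names something else, read every energy as electronic energy at ωB97M-V/def2-TZVP on geometries from B3LYP-D3(BJ)/def2-SVP in the gas phase and every barrier as measured from the reactant at its lowest located minimum. For this step the calculation finds a barrier that comes to 0.5 kcal/mol in electronic energy above the reactant at its lowest located minimum at ωB97M-V/def2-TZVP//B3LYP-D3(BJ)/def2-SVP in the gas phase.

Now we walk through the kinds of energy one at a time, keeping the one saddle point in view. Zero-point energy comes in next, and the step shows a barrier that comes to 0.4 kcal/mol in electronic energy with zero-point energy above the reactant at its lowest located minimum at ωB97M-V/def2-TZVP//B3LYP-D3(BJ)/def2-SVP in the gas phase. With enthalpy, the step has a barrier that comes to -0.2 kcal/mol in enthalpy above the reactant at its lowest located minimum at ωB97M-V/def2-TZVP//B3LYP-D3(BJ)/def2-SVP in the gas phase. Free energy is our next stop, where the calculation places a barrier that comes to 1.6 kcal/mol in free energy (harmonic, 1 atm) above the reactant at its lowest located minimum at ωB97M-V/def2-TZVP//B3LYP-D3(BJ)/def2-SVP in the gas phase. Taken as a shift, at B3LYP-D3(BJ)/def2-SVP in the gas phase, free energy (harmonic, 1 atm) in place of electronic energy raises the barrier, counted from the reactant at its lowest located minimum, by 1.1 kcal/mol. The low modes get their own line on the board, and their treatment brings us to a barrier that comes to 1.2 kcal/mol in free energy (low modes after Grimme, 1 atm) above the reactant at its lowest located minimum at ωB97M-V/def2-TZVP//B3LYP-D3(BJ)/def2-SVP in the gas phase. Seen as a shift with that treatment, at B3LYP-D3(BJ)/def2-SVP in the gas phase, free energy (low modes after Grimme, 1 atm) in place of electronic energy moves the barrier, counted from the reactant at its lowest located minimum, by 0.7 kcal/mol: the two values count as about the same.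

The standard state of a free energy for a dissolved species is the fixed reference concentration at which each species is taken to stand. With the harmonic treatment at that concentration, we write a barrier that comes to 1.6 kcal/mol in free energy (harmonic, 1 M) above the reactant at its lowest located minimum at ωB97M-V/def2-TZVP//B3LYP-D3(BJ)/def2-SVP in the gas phase. With the low modes treated as before, we write a barrier that comes to 1.2 kcal/mol in free energy (low modes after Grimme, 1 M) above the reactant at its lowest located minimum at ωB97M-V/def2-TZVP//B3LYP-D3(BJ)/def2-SVP in the gas phase.

Where does the step lead? The step ends with a reaction energy that comes to -47.6 kcal/mol in electronic energy between the minima at the two ends of the path at ωB97M-V/def2-TZVP//B3LYP-D3(BJ)/def2-SVP in the gas phase. The two minima also show a reaction energy that comes to -39.0 kcal/mol in electronic energy between the minima at the two ends of the path at B3LYP-D3(BJ)/def2-SVP in the gas phase.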